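Which bonds have to be made in `FC(F)(F)[C:7]([CH:8]=[CH2:2])=[CH2:9].Fc1c(F)c(F)c(C[CH:4]=[O:3])c(F)c1F>>Fc1c(F)c(F)c(C[C@@H:4]2[CH2:2][CH:8]=[C:7](C(F)(F)F)[CH2:9][O:3]2)c(F)c1F`? Two new bonds form, C2-C4 and C9-O3. No bond breaks outright. C4-O3 drops to a single bond, C2-C8 and C7-C9 each drop to a single bond, and C8-C7 rises to a double bond. The step drawn here, read from left to right, is a hetero-Diels-Alder reaction of a diene with a heterodienophile. At the transition state the reacting atoms form a ring of six atoms, and the shape is exo.

Before trusting any single number, a careful reader has to settle several things. How high is the barrier? From which starting point is it counted? What happens to it when the level changes on unchanged structures, and when a continuum surrounds the molecules? Where does the step end?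

Terms come first: unless something else is named, an energy here is an electronic energy at ωB97M-V/def2-TZVP on geometries from B3LYP-D3(BJ)/def2-SVP in the gas phase and a barrier is counted from the separated molecules. With those terms fixed, the calculation gives the step a barrier of 25.2 kcal/mol above the separated molecules, in electronic energy at ωB97M-V/def2-TZVP//B3LYP-D3(BJ)/def2-SVP in the gas phase. Is the separated pair the honest zero, though? The two partners can also sit together as a complex, the minimum at the reactant end of the path, and that minimum is a starting point of its own. From it the calculation gives a barrier of 29.8 kcal/mol above the complex of the two partners, in electronic energy at ωB97M-V/def2-TZVP//B3LYP-D3(BJ)/def2-SVP in the gas phase. How far apart do the two zeros lie on the geometry's own level? Counted from the complex of the two partners the barrier in electronic energy at B3LYP-D3(BJ)/def2-SVP in the gas phase is 6.9 kcal/mol higher than counted from the separated molecules. Keep basis-set superposition in mind: with a double-zeta basis, partners that sit close use each other's basis functions, so the complex and the saddle point both come out a few kcal/mol too low relative to the separated molecules.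

That leaves the level to examine. Hold the structures fixed and change the method alone: what comes back each time? In the calculation, level after level on the same structures (the saddle point and the minima on both sides, from B3LYP-D3(BJ)/def2-SVP), the barrier in electronic energy above the separated molecules in the gas phase reads 20.1 kcal/mol at B3LYP-D3(BJ)/def2-SVP, 19.1 kcal/mol at B3LYP-D3(BJ)/6-31G(d), 22.8 kcal/mol at B3LYP-D3(BJ)/def2-TZVP, 24.8 kcal/mol at ωB97X-D/6-311+G(d,p) and 25.2 kcal/mol at ωB97M-V/def2-TZVP. Each shift needs stating against the level that made the geometries. Going from B3LYP-D3(BJ)/def2-SVP to B3LYP-D3(BJ)/def2-TZVP//B3LYP-D3(BJ)/def2-SVP, in electronic energy in the gas phase, raises the barrier, counted from the separated molecules, by 2.7 kcal/mol. In the same way, going from B3LYP-D3(BJ)/def2-SVP to ωB97X-D/6-311+G(d,p)//B3LYP-D3(BJ)/def2-SVP, in electronic energy in the gas phase, raises the barrier, counted from the separated molecules, by 4.7 kcal/mol.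

Does a surrounding medium move the figure? The barrier, counted from the separated molecules, moves by 0.4 kcal/mol on the way from the gas phase into a conductor-like polarizable continuum model of toluene, at B3LYP-D3(BJ)/def2-SVP, in electronic energy: the two values count as about the same. The barrier, counted from the separated molecules, moves by 0.2 kcal/mol on the way from the gas phase into the SMD (solvation model based on density) continuum model of toluene, at B3LYP-D3(BJ)/def2-SVP, in electronic energy: the two values count as about the same. A second medium gets both tests as well. The barrier, counted from the separated molecules, moves by 0.8 kcal/mol on the way from the gas phase into a conductor-like polarizable continuum model of acetonitrile, at B3LYP-D3(BJ)/def2-SVP, in electronic energy: the two values count as about the same. The barrier, counted from the separated molecules, moves by 0.1 kcal/mol on the way from the gas phase into the SMD (solvation model based on density) continuum model of acetonitrile, at B3LYP-D3(BJ)/def2-SVP, in electronic energy: the two values count as about the same.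

One question remains: where does the step lead? The path shows a -24.1 kcal/mol reaction energy between the minima at the two ends of the path, in electronic energy at B3LYP-D3(BJ)/def2-SVP in the gas phase. The path ends in a -26.7 kcal/mol reaction energy between the minima at the two ends of the path, in electronic energy at ωB97M-V/def2-TZVP//B3LYP-D3(BJ)/def2-SVP in the gas phase.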